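`CC(=O)[N-:4]/[N+:9](C)=[N:7]/C(F)(F)F.Br[C:2]#[CH:8]>>CC(=O)[N:4]1[N:9](C)[N:7](C(F)(F)F)[C:2](Br)=[CH:8]1`

`CC(=O)[N-:4]/[N+:9](C)=[N:7]/C(F)F.Br[C:2]#[CH:8]>>CC(=O)[N:4]1[N:9](C)[N:7](C(F)F)[C:2](Br)=[CH:8]1`

The two reactions shown share their class: either one, taken from left to right as drawn, is a 1,3-dipolar cycloaddition of an azimine to an alkyne.

The single change is the group on N7: the trifluoromethyl member has three fluorine atoms on that group's carbon, the difluoromethyl member two fluorine atoms and a hydrogen. On the left-hand side of each reaction stand two separate molecules. One is the azimine, three nitrogen atoms in a row, N4, N9 and N7, with an acetyl group on N4, a methyl group on N9, a negative formal charge on N4, a positive formal charge on N9 and a double bond N7-N9. The other is bromoethyne, with bromine on C2, hydrogen on C8 and a triple bond C2-C8. On the right-hand side stands one neutral molecule, a five-membered ring of N4, N9, N7, C2 and C8. The right-hand side has two bonds that the left-hand side lacks: N7-C2 and N4-C8. No bond breaks as drawn. N7-N9 drops to a single bond, C2-C8 is drawn double, and the formal charges on N4 and N9 are gone. The changed group sits directly on N7, an atom that gains a bond: at the end of the nitrogen row on the left-hand side, and in the ring on the right-hand side, next to C2 with its bromine.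

At neither level is a structure relaxed again: reactants and products stand as optimised at B3LYP-D3(BJ)/def2-SVP; either member's reaction energy is a difference between the separate, relaxed molecules of the two sides: right-hand side less left-hand side; only the level changes; the reaction energies stay electronic and in the gas phase; two reaction energies within 1.0 kcal/mol of each other are too close to call; otherwise the more negative one is named as the lower.

The trifluoromethyl member has a reaction energy of -66.2 kcal/mol at M06-2X/def2-TZVP, the difluoromethyl member one of -70.7 kcal/mol: a difference of 4.5 kcal/mol, and the difluoromethyl member lies lower.

Taken at ωB97M-V/def2-TZVP, the reaction energy is -68.9 kcal/mol in the trifluoromethyl member's case and -73.9 kcal/mol in the difluoromethyl member's: a difference of 5.0 kcal/mol, and the difluoromethyl member lies lower.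

The difference, the difluoromethyl member's reaction energy less the trifluoromethyl member's, is what a formal exchange would cost or give: the difluoromethyl member's reaction forwards together with the trifluoromethyl member's backwards.

The step from M06-2X/def2-TZVP to ωB97M-V/def2-TZVP changes the reaction energy of the trifluoromethyl member by -2.7 kcal/mol and that of the difluoromethyl member by -3.2 kcal/mol; that takes the difference from -4.5 kcal/mol to -5.0 kcal/mol: a change of 0.5 kcal/mol.

For 570 pairs from 377 reactions of the class, a pair's difference changes by a median of 0.3 kcal/mol, against 2.8 kcal/mol for a reaction energy alone, both as sizes; in eight pairs out of ten the change is 0.7 kcal/mol or less; 473 pairs can be ranked at M06-2X/def2-TZVP, and at ωB97M-V/def2-TZVP the ranking is unchanged in 444, reversed in none and lost, as too close, in 29; that count includes this pair.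

In the case of one more pair from this class, estimate the difference at ωB97M-V/def2-TZVP by the one at M06-2X/def2-TZVP; eight times out of ten the two lie within 0.7 kcal/mol; the lower member stays the lower in 444 of 473 pairs that can be ranked; one reaction energy alone shifts by 2.8 kcal/mol in the median, at least double the 0.3 kcal/mol of a difference; what is measured is the change of level, not the error of either level.

Held against that rule, this pair's difference changes by 0.5 kcal/mol, within the rule's 0.7 kcal/mol; and the difluoromethyl member keeps the lower reaction energy from M06-2X/def2-TZVP to ωB97M-V/def2-TZVP.

How often such an estimate holds was counted on some computed cases of the class; for further cases it may hold less often.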